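I start with the drawing: `C(OCC)(=O)/[CH:1]=[CH:9]/C(c1ccc2OCCc2c1)=O.o1[cH:4][cH:5][cH:3][cH:8]1>>O=C([C@@H:9]1[C@H:8]2O[C@@H:4]([C@H:1]1C(OCC)=O)[CH:5]=[CH:3]2)c1ccc2OCCc2c1`.

C1 carries the ethyl ester group. C9 carries a ketone carbonyl. Behind that carbonyl sits a benzene ring, fused to a five-membered ring that holds an oxygen. So the alkene has a carbonyl group at each end, and the two groups differ. Now the furan. C4 and C8 are the two carbons bonded to the ring oxygen. Each bears one hydrogen. C5 and C3 lie between them, and each of these bears one hydrogen too. On the furan side the two reacting carbons are alike as drawn. The difference sits on the alkene side.

Now the bonds. C1-C4 forms. C9-C8 forms. C1-C9 turns into a single bond. C4-C5 and C3-C8 drop to single bonds, and C5-C3 rises to a double bond. In the product the ring oxygen bridges C4 and C8.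

The drawing shows a Diels-Alder reaction.

That leaves me with open questions. How long are the new bonds at the saddle point, and are they equal? How much has each ring bond changed there? Which partner gives electrons? How large is the barrier? Where does the step finish? The neural network potential OrbMol v2 supplied both energies and geometries. The potential was trained to match ωB97M-V with def2-TZVPD. A small network trained on similar steps at the potential's target DFT level corrected geometries and energies alike.

I take the lengths. The saddle point shows a C1-C4 separation of 2.05 Å and C9-C8 at 2.15 Å. So the two new bonds differ in length.

Next I need a measure of bonding, and I fix its meaning: GFN2-xTB supplied both the charges and the Wiberg bond orders. The new bonds carry a bond order of 0.40 for C1-C4 at the saddle point and a bond order of 0.35 for C9-C8. The alkene bond of the substrate shows a bond order of 1.39 for C1-C9. In the furan ring I read a bond order of 1.28 for C4-C5, a bond order of 1.57 for C5-C3 and a bond order of 1.30 for C3-C8.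

Now the direction of electron flow between the partners. The furan has given up electron density at the saddle point. In turn, the substrate has taken up electron density at the transition state.

That settles the structure of the saddle point. I turn to energy, and I fix the terms for it: the zero is the separated molecules, in gas-phase electronic energy. The step costs a 14.7 kcal/mol barrier. The barrier is that of one starting conformer.

One question remains, the balance between the two sides. The calculation yields a -14.6 kcal/mol reaction energy, between the separated, relaxed molecules of both sides.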